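The question is which bonds change in this step and what barrier the step carries. The reaction as drawn is `c1cncc([S@@+:2]([CH2-:1])[CH2:3][CH3:6])c1>>c1cncc([S:2][CH3:1])c1.[CH2:3]=[CH2:6]`. In the reactant, S2 bears three groups: a pyridine ring attached at the position meta to the ring nitrogen, the methylene carbon C1, and an ethyl group bonded through C3. S2 carries the formal positive charge and C1 the formal negative charge, with two hydrogens on C1 and no further group. The methyl end of the ethyl group is C6, and H6 is one of its three hydrogens. As drawn, from left to right, this step is an alpha',beta elimination of a free sulfonium ylide over five centres, the ylide carbon taking the beta hydrogen, giving an alkene and a sulfide. The H6-C6 bond breaks, the new H6-C1 bond forms, and the C3-S2 bond breaks. The C6-C3 bond rises to a double bond. The two products are the neutral sulfide `[CH3:1][S:2]c1cccnc1`, in which C1 is now a methyl group on S2, and ethene, `[CH2:3]=[CH2:6]`, made up of C3 and C6. Barriers from the reactant at its lowest located minimum, in electronic energy, in the gas phase, on geometries optimised at B3LYP-D3(BJ)/def2-SVP. +3.5 kcal/mol: by so much this step's barrier moves from B3LYP-D3(BJ)/def2-SVP, 12.3 kcal/mol, to B3LYP-D3(BJ)/def2-TZVP, 15.8 kcal/mol. In its class the 62 steps computed alike have a median move of +3.5 kcal/mol; eight of ten of those steps lie between +3.1 kcal/mol and +4.0 kcal/mol: this step lies inside that span. Take what B3LYP-D3(BJ)/def2-SVP gives for the barrier of a next step computed alike, add the class's median, and the result estimates the B3LYP-D3(BJ)/def2-TZVP barrier within an allowance of 0.5 kcal/mol: the sum lay that near in eight of ten or more of the steps counted. For this step the sum of 12.3 kcal/mol and the median is 15.8 kcal/mol; the barrier at B3LYP-D3(BJ)/def2-TZVP is 15.8 kcal/mol, 0.0 kcal/mol away, within the allowance; without the median the distance is 3.5 kcal/mol. This step is not among the 62 steps counted.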